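Notes to self on the ketene-to-cyclopropanone step. What the forecaster could see: the two drawn structures, the list of bonds that change, and the method and medium. What it could not see: any energy, any length, any bond order of the calculation.

The structures first. The reactant is `C[C:1](=[C:2]=O)[C@@H:5](C)[C:9](N)=O`, an open chain in which C1 carries a methyl group and is joined to C2, the carbon that bears the ketene oxygen. C5 is the neighbouring carbon with a hydrogen, a methyl group and the amide carbon C9. The product is `C[C@:1]1([C:9](N)=O)[C:2](=O)[C@H:5]1C`, a three-membered ring made of C1, C2 and C5, with the amide group now standing on C1. Reading one drawing against the other: C5-C2 forms, C9-C1 forms, and C5-C9 breaks. The amide group moves from C5 to C1 in the same step in which the ring is made.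

Now the forecast. The forecaster reasoned that the small-ring ketone would lie above the open ketene in energy. It reasoned that the transition state would have to carry that cost while the migrating group is bound to neither carbon properly. The forecaster judged the amide group to be a poor migrating group, since its migrating carbon has no lone pair that could support a bridged arrangement. The methyl groups on C1 and C5 were expected to help somewhat, but the forecaster thought that they could not make up for the rest. From this it guessed a barrier. The forecaster argued that an energy-consuming step toward such a ring should have a transition state that looks like the product, so it expected a late one. The ring bond should then already be on its way from a nonbonded separation toward a bond, and the bond to the leaving amide carbon should be clearly stretched, with that carbon bridging toward C1.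

Then the calculation, geometry first. At the saddle point the reacting atoms C1, C2, C5 and C9 form a ring of four atoms. The optimised structure has C5-C2 measuring 1.54 Å at the transition state. On this ring bond, the forecast of 1.95 Å for C5-C2 came out 0.41 Å too long. For reference, the same contact ends as C5-C2 measuring 1.46 Å at the product end of the path. The bond to the leaving amide carbon starts as C5-C9 measuring 1.54 Å at the reactant end of the path, and the saddle point shows C5-C9 measuring 1.75 Å at the transition state. The forecast of 2.05 Å for C5-C9 came out 0.30 Å too long. The third contact, where the amide carbon arrives, appears as C9-C1 measuring 1.84 Å.

Next question: how high is the climb? Convention for my later self: energies are given in electronic energy at ωB97M-V/def2-TZVP//B3LYP-D3(BJ)/def2-SVP in the gas phase, unless something else is named, and a barrier is counted from the minimum at the reactant end of the path. The computed path has an 85.0 kcal/mol barrier in electronic energy above the minimum at the reactant end of the path at ωB97M-V/def2-TZVP//B3LYP-D3(BJ)/def2-SVP in the gas phase. For the height, the blind forecast of 47.0 kcal/mol for the barrier in electronic energy above the minimum at the reactant end of the path at ωB97M-V/def2-TZVP//B3LYP-D3(BJ)/def2-SVP in the gas phase came out 38.0 kcal/mol too low. Going from one end to the other costs a reaction energy of 16.0 kcal/mol in electronic energy between the minima at the two ends of the path at ωB97M-V/def2-TZVP//B3LYP-D3(BJ)/def2-SVP in the gas phase.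

How far has each bond come at the top? A word on definitions: the bond orders are of Wiberg's kind, in the IAO basis and the charges are IAO charges, at B3LYP-D3(BJ)/def2-SVP. Taking the bonds one by one, C5-C2 stands at 85% of its change in bond order at the transition state, and C9-C1 stands at 53% of its change in bond order. For the breaking bond, C5-C9 stands at 35% of its change in bond order. Over the set, the three forming and breaking bonds have made 58% of their change in bond order on average. Where that puts the saddle point on the path: the blind forecast that the transition state would be late does not hold: this is a central transition state.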